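`CO[C:1]1=[C:2](OC)[C@H:5](OC(F)(F)F)[C:9]1=O`

Four bonds to keep straight in this one, C9-C5, C9-C1, C2-C5 and C1-C2, all in `CO[C:1]1=[C:2](OC)[C@H:5](OC(F)(F)F)[C:9]1=O>>CO[C:1](/[C:2](OC)=[CH:5]/OC(F)(F)F)=[C:9]=O`. As drawn, from left to right, this step is an electrocyclic ring opening of a cyclobutenone to a vinylketene.

Start with the reactant. It has a four-membered ring, running C1, C2, C5, C9 and back to C1, with a double bond between C1 and C2. C1 and C2 each carry a methoxy group. C9 is the ring carbonyl carbon, joined to C1 and C5 and double-bonded to its oxygen. C5 is the saturated ring carbon: it carries a hydrogen and a trifluoromethoxy group, and it is the one stereocentre drawn.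

Now the changes, all in the same step. C9-C5 breaks, and that is the one bond lost outright. No bond forms between atoms that were apart in the reactant, so everything else is a change of order along the existing skeleton. C9-C1 rises to a double bond, C2-C5 rises to a double bond, and C1-C2 drops to a single bond.

What's new in the product: the ring is gone, leaving an open chain, and C9 now has two double bonds, one to C1 and one to its oxygen, which makes the ketene unit. C5 is now an alkene carbon at the end of the chain, still carrying its hydrogen and trifluoromethoxy group, and its stereocentre is gone.

The geometries come from B3LYP-D3(BJ)/def2-SVP; the barriers, electronic energies in the gas phase, count from the minimum at the reactant end of the path. At B3LYP-D3(BJ)/def2-SVP this step's barrier is 27.1 kcal/mol, at ωB97M-V/def2-TZVP 31.4 kcal/mol: a move by +4.3 kcal/mol. That move has a median of +4.1 kcal/mol in its class (91 steps computed alike) and runs from +2.9 kcal/mol to +5.2 kcal/mol in eight of ten: this step lies inside that span. What to allow for on a next step of this class computed alike: 1.2 kcal/mol around the barrier at B3LYP-D3(BJ)/def2-SVP with the class's median added, as in eight of ten or more of these steps. This step's own sum, 31.2 kcal/mol, misses its barrier at ωB97M-V/def2-TZVP by 0.2 kcal/mol: within the allowance.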